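Bonds to make and break in `CO[C@H:2]1[CH:3]=[C:8](C[Si](C)(C)C)[C:6]1=O>>CO/[CH:2]=[CH:3]/[C:8](C[Si](C)(C)C)=[C:6]=O`: C6-C2 breaks, the ring opens, and no two separate atoms get joined. The reactant is a four-membered all-carbon ring holding a ketone and one ring double bond. Reading it off: C6 is the carbonyl carbon, and its two ring neighbours are C2 and C8. C2 is the saturated ring carbon, a stereocentre with a methoxy group and one hydrogen on it. C3 carries one hydrogen and stands between C2 and C8. C8 carries a trimethylsilylmethyl group, whose methylene joins the ring and whose silicon lies one carbon out from C8. Along the chain of C2, C3, C8 and C6, C3-C2 rises to a double bond, C8-C3 drops to a single bond, and C6-C8 rises to a double bond. The product is an open chain with C6 at its end, double-bonded to C8 and to its oxygen, and C2 is now an alkene carbon bearing the methoxy group, drawn (E) across C3-C2. The numbers of 33 reactions of our own computing, each, as drawn, an electrocyclic ring opening of a cyclobutenone to a vinylketene, stand together on a card (a summary in numbers, counted over reactions of one class) of this reaction's class; they all start from a cyclobutenone with one group or two groups at position 4 and a substituted alkyl group at position 2, 3 or 4; for each the path counted is the one that forms the new stereogenic double bond in the (E) form. At ωB97M-V/def2-TZVP//B3LYP-D3(BJ)/def2-SVP in the gas phase, all energies are electronic; a barrier counts from the minimum at the reactant end of the path. With 28.2 kcal/mol as their median, eight of ten of the card's barriers fall between 26.1 kcal/mol and 30.9 kcal/mol. The card checks itself: one member is left out and estimated by the median of the rest, and so each in turn; the mean miss is 1.8 kcal/mol, and for 67% of the members the estimate comes within two kcal/mol. The other members' median gives this reaction 28.3 kcal/mol. Computed, this reaction's barrier comes to 27.0 kcal/mol. Among the card's barriers this one lies inside the span that holds eight of ten. Estimate and calculation lie 1.3 kcal/mol apart, the estimate too high; on the mean the card errs by 1.8 kcal/mol, so this miss is the smaller. At the saddle point, C6-C2 spans 2.08 Å to 2.17 Å over the card's middle eight tenths, is estimated at 2.13 Å and calculated at 2.12 Å.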